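`O=[N+]([O-])c1cccc([S@@:1]([CH2:5][CH:3]=[CH2:8])=[O:7])c1`

Start with S1, the atom where everything is attached. It carries O7, drawn with a double bond, and an aryl ring with a nitro group in the meta position. Its third bond goes to C5, the methylene end of an allyl chain. What do you look at next? The rest of that chain: C5 is joined to C3, and C3 is joined by a double bond to C8, the terminal methylene. Here is the step as drawn, from left to right: `O=[N+]([O-])c1cccc([S@@:1]([CH2:5][CH:3]=[CH2:8])=[O:7])c1>>O=[N+]([O-])c1cccc([S:1][O:7][CH2:8][CH:3]=[CH2:5])c1`. As drawn, from left to right, this step is a [2,3]-sigmatropic rearrangement of an allylic sulfoxide or selenoxide (the Mislow-Evans type).

Now compare the two sides, atom by atom. On the right the chain hangs on O7 through C8, and C5 has become the terminal methylene of the double bond. The aryl ring and its nitro group stand on both sides as drawn, with the ring still on S1. You can write the changes down from the drawing alone. C8-O7 forms and C5-S1 breaks. C3-C5 rises to a double bond, C8-C3 drops to a single bond, and S1-O7 drops to a single bond. Go round the reacting atoms, S1, O7, C8, C3 and C5, and you count a ring of five atoms at the transition state.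

The drawing has given you the atoms. For the energies along the path, you turn to the calculation. The level is B3LYP-D3(BJ)/def2-SVP in the gas phase and the energies are given in electronic energy, unless something else is named; a barrier is counted from the minimum at the reactant end of the path. Bond orders are Wiberg bond orders in the IAO basis.

Put your eye on C8 and O7, then on C5 and S1. At 2% of the stretch of the path in which the bonds change the electronic energy at B3LYP-D3(BJ)/def2-SVP in the gas phase is 3.0 kcal/mol above the minimum at the reactant end of the path, with C8-O7 at 2.66 Å (bond order 0.06), C5-S1 at 1.98 Å (0.72).

Do C8-O7 and C5-S1 change together or one after the other? Along the path C8-O7 lags behind C5-S1. On the stretch itself, C5-S1 is half changed at 44% of the stretch of the path in which the bonds change, and C8-O7 is half changed at 64% of that stretch. The path has a single stage.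

Where does the transition state lie? The transition state comes at 52% of the stretch of the path in which the bonds change. And how far have the two bonds moved at that point? The two forming and breaking bonds have made 46% of their change in bond order at the transition state, on average: by that measure (under 40% early, over 60% late) it is central; where it lies on the way, in per cent of the stretch, is another measure.

How high is the barrier? Computed, it comes out as a barrier of 11.2 kcal/mol in electronic energy above the minimum at the reactant end of the path at B3LYP-D3(BJ)/def2-SVP in the gas phase, and beside it stands a barrier of 23.5 kcal/mol in electronic energy above the minimum at the reactant end of the path at ωB97M-V/def2-TZVP//B3LYP-D3(BJ)/def2-SVP in the gas phase.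

Back to C8 and O7, and to C5 and S1. At 52% of the stretch of the path in which the bonds change the electronic energy at B3LYP-D3(BJ)/def2-SVP in the gas phase is 11.2 kcal/mol above the minimum at the reactant end of the path, with C8-O7 at 2.13 Å (bond order 0.33), C5-S1 at 2.48 Å (0.33).

At 52% of that stretch the path is not yet at its end: the energy there lies 21.4 kcal/mol above the minimum at the product end of the path. The calculation gives a reaction energy of -10.2 kcal/mol in electronic energy between the minima at the two ends of the path at B3LYP-D3(BJ)/def2-SVP in the gas phase. Oxidised sulfur needs a larger basis than def2-SVP. This step's reaction energy is better taken from ωB97M-V/def2-TZVP, which on the same geometries gives -0.3 kcal/mol. By experiment, the equilibrium between an allylic sulfoxide and its sulfenate usually lies on the side of the sulfoxide.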